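Can you take me through this step from its structures, atom by atom?

Start with what sits at the reacting atoms in `C/[N:7]=[CH:6]/[C:9](C(F)(F)F)=[N+:4]=[N-:1]>>C[n:7]1[cH:6][c:9](C(F)(F)F)[n:4][n:1]1`: a methyl group on N7, a hydrogen on C6 and a trifluoromethyl group on C9.

The step drawn here, read from left to right, is a ring closure of an alpha-diazoimine to a 1,2,3-triazole.

On the left stands one open-chain molecule. N7 is double-bonded to C6, and C6 is singly bonded to C9. C9 is the carbon of the diazo group, a chain of C9, N4 and N1 drawn with two double bonds, a formal plus charge on N4 and a formal minus charge on N1. N1, the end of that chain, carries no substituent.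

On the right stands a neutral triazole, one five-membered ring of N7, C6, C9, N4 and N1. The new bond is N7-N1, and it closes the ring; no bond is drawn as breaking. N7-C6 and C9-N4 drop to single bonds, and C6-C9 rises to a double bond. N7 now has three partners: the methyl carbon, C6 and N1. The formal charges on N4 and N1 are gone on this side.

A reaction energy is the difference between the reactant and the product, each at its lowest located minimum; the geometries come from B3LYP-D3(BJ)/def2-SVP and stay the same at both levels; electronic energies in the gas phase are used throughout.

From B3LYP-D3(BJ)/def2-SVP to B3LYP-D3(BJ)/def2-TZVP this step's reaction energy goes from -23.7 kcal/mol to -21.4 kcal/mol; that is a shift of +2.3 kcal/mol.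

Among the 92 steps counted for this class, the same change of level shifts the reaction energy by +2.3 kcal/mol in the median, by +1.9 kcal/mol to +2.8 kcal/mol in eight of ten; among those counted, this step lies inside that span.

With a further step of this class in hand, the reaction energy at B3LYP-D3(BJ)/def2-TZVP is estimated as the one at B3LYP-D3(BJ)/def2-SVP plus 2.3 kcal/mol, with a margin of 0.5 kcal/mol, that span's farthest reach from its median; it is the shift's spread that the margin measures: how near either level comes to the true value is another matter.

On this step -23.7 kcal/mol plus 2.3 kcal/mol gives -21.4 kcal/mol, which is the value computed at B3LYP-D3(BJ)/def2-TZVP to the tenth.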